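The bonds to be made in `CC(=O)[CH:2]=[N+:4]=[N-:5].C1COC([C:6]#[N:7])O1>>CC(=O)[C@H:2]1[N:4]=[N:5][N:7]=[C:6]1C1OCCO1` are C2-C6 and N5-N7, and no bond breaks as drawn. As drawn, from left to right, this step is a 1,3-dipolar cycloaddition of a diazo compound to a nitrile. In the diazo compound, C2 carries one hydrogen and an acetyl group and is doubly bonded to N4. N4 bears the formal positive charge and is doubly bonded to the terminal N5, which bears the formal negative charge. C2 and N5 are the two ends of this three-atom unit. In the nitrile, C6 is triply bonded to N7, and its one substituent is a five-membered dioxolane ring, attached through the ring carbon that stands between the two ring oxygens. The product contains a new five-membered ring of C2, N4, N5, N7 and C6, with no formal charge on any atom. C2-N4 drops to a single bond, and C6-N7 is a double bond in the product. C2 now bears hydrogen, the acetyl group, N4 and C6, and N7 is singly bonded to N5. In this class two molecules meet at the saddle point; level, geometries and harmonic frequencies: B3LYP-D3(BJ)/def2-SVP, gas phase; both barriers count from the separated molecules. No vibration is ever at rest; what all of them keep at absolute zero is the zero-point energy, and its change enters the barrier. This step's barrier: 16.5 kcal/mol in electronic energy, 17.6 kcal/mol with zero-point energy; the correction is +1.1 kcal/mol. 55 of this class's steps give a median correction of +1.4 kcal/mol; their middle four fifths span +0.9 kcal/mol to +1.8 kcal/mol; the step told here lies inside that range. The rule to carry over: electronic barrier plus 1.4 kcal/mol gives the barrier with zero-point energy, within 0.5 kcal/mol for at least four in five counted steps. Applied here the rule yields 17.9 kcal/mol, the calculation 17.6 kcal/mol; that leaves 0.3 kcal/mol, which is inside the margin.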